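Notes for later, reading the structures as drawn. The reaction: `CC[C:8]#[N+:4][O-:7].CN(C)[C:2]#[C:6]C>>CC[c:8]1[n:4][o:7][c:2](N(C)C)[c:6]1C`. On the left, in `CC[C:8]#[N+:4][O-:7]`, an ethyl group sits on C8, C8 is triple-bonded to N4, and N4 carries O7, with a plus sign drawn on N4 and a minus sign on O7. Also on the left, in `CN(C)[C:2]#[C:6]C`, a dimethylamino group sits on C2, a methyl group sits on C6, and C2 and C6 are joined by a triple bond. The product `CC[c:8]1[n:4][o:7][c:2](N(C)C)[c:6]1C` carries one five-membered ring. Going round it from the ethyl-bearing carbon, the atoms run C8, N4, O7, C2, C6. The ethyl group stays on C8, the methyl group on C6 and the dimethylamino group on C2. So the carbon with the methyl group pairs with the carbon that came with the ethyl group, and the carbon with the amino nitrogen pairs with the oxygen. Two bonds form, C8-C6 and O7-C2. C8-N4 and C6-C2 are drawn triple on the left and sit inside the ring on the right.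

As drawn, from left to right, this step is a 1,3-dipolar cycloaddition of a nitrile oxide to an alkyne.

Conventions for these notes: unless the sentence names something else, read every energy as electronic energy at B3LYP-D3(BJ)/def2-SVP in the gas phase and every barrier as measured from the complex of the two partners. Also, bond orders are Wiberg bond orders in the IAO basis.

Now along the path, from the reactant end to the product end, with C8-C6 and O7-C2 as the bonds to keep an eye on. Where does the transition state lie? The transition state is reached at 16% of the stretch of the path in which the bonds change. In the calculation, with C8-C6 and O7-C2 in view, the point at 16% of the stretch of the path in which the bonds change has an electronic energy at B3LYP-D3(BJ)/def2-SVP in the gas phase of 15.9 kcal/mol above the complex of the two partners, with 2.15 Å for C8-C6 (bond order 0.31), 2.86 Å for O7-C2 (0.10). The climb to that point comes out as a 15.9 kcal/mol barrier in electronic energy above the complex of the two partners at B3LYP-D3(BJ)/def2-SVP in the gas phase. Right beside it stands a 19.6 kcal/mol barrier in electronic energy above the complex of the two partners at ωB97M-V/def2-TZVP//B3LYP-D3(BJ)/def2-SVP in the gas phase. How far have the two forming bonds come at that point, as a pair? The two forming bonds have made 17% of their change in bond order at the transition state, on average: by that measure (under 40% early, over 60% late) it is early; where it lies on the way, in per cent of the stretch, is another measure.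

Do C8-C6 and O7-C2 change together or one after the other? Along the path O7-C2 lags behind C8-C6. In numbers, C8-C6 has made half of its change by 29% of the stretch of the path in which the bonds change, and O7-C2 has made half of its change by 72% of that stretch. What do C8-C6 and O7-C2 look like at the middle of the stretch? The point at 50% of the stretch of the path in which the bonds change has an electronic energy at B3LYP-D3(BJ)/def2-SVP in the gas phase of 7.7 kcal/mol below the complex of the two partners, with 1.53 Å for C8-C6 (bond order 1.01), 2.48 Å for O7-C2 (0.29). The path has a single stage.

At the next stop, C8-C6 and O7-C2 again: the point at 98% of the stretch of the path in which the bonds change has an electronic energy at B3LYP-D3(BJ)/def2-SVP in the gas phase of 64.4 kcal/mol below the complex of the two partners, with 1.45 Å for C8-C6 (bond order 1.18), 1.44 Å for O7-C2 (1.02). From the point at 98% of that stretch the energy has 10.4 kcal/mol yet to fall to the minimum at the product end of the path. The step has a reaction energy that comes to -74.8 kcal/mol in electronic energy between the minima at the two ends of the path at B3LYP-D3(BJ)/def2-SVP in the gas phase.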